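`CC(C)/[CH:2]=[S+:4]/[O-:6].Brc1ccc([CH:8]=[CH2:9])cc1>>CC(C)[C@@H:2]1[S:4][O:6][CH2:9][C@H:8]1c1ccc(Br)cc1`

`CC(C)/[CH:2]=[S+:4]/[O-:6].CN(C)C(=O)[CH:8]=[CH2:9]>>CC(C)[C@@H:2]1[S:4][O:6][CH2:9][C@H:8]1C(=O)N(C)C`

The two reactions drawn here belong to one class: read from left to right, each is a 1,3-dipolar cycloaddition of a sulfine (a thiocarbonyl oxide) to an alkene.

The single change between the 4-bromophenyl member and the dimethylcarbamoyl member is the group on C8 of the alkene. In the 4-bromophenyl member that group is a benzene ring with bromine opposite its point of attachment, and the alkene is a styrene. In the dimethylcarbamoyl member it is a carbonyl group joined to C8 through its carbon, with a nitrogen carrying two methyl groups on that same carbon, and the alkene is an acrylamide. The other alkene carbon, C9, is a plain methylene end in both.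

The sulfine is the same molecule in both reactions. C2 carries one hydrogen and an isopropyl group and is double-bonded to S4, which bears the formal positive charge. S4 also holds O6, which bears the formal negative charge.

Two bonds form in each reaction: C2-C8 and O6-C9. No bond breaks as drawn. C2-S4 drops to a single bond, and C8-C9 drops to a single bond. The changed group sits directly on a reacting atom, C8, the atom that takes the new bond to C2.

Each product is a saturated ring of five atoms, running C2, S4, O6, C9, C8, with no formal charges. The isopropyl group stays on C2, and the 4-bromophenyl or dimethylcarbamoyl group stays on C8.

The kind of energy and the level stay the same throughout: electronic energy, at B3LYP-D3(BJ)/def2-SVP; both media use one set of geometries, optimised in the gas phase; a barrier means, for both members, the height above the separated molecules; no lower barrier is named where the two lie within 1.0 kcal/mol. The members are compared by their exo transition states, and the endo ones are left out.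

In the gas phase the calculation gives 7.5 kcal/mol for the 4-bromophenyl member and 5.6 kcal/mol for the dimethylcarbamoyl member: the two lie 1.9 kcal/mol apart, and the dimethylcarbamoyl member has the lower barrier.

In a conductor-like polarizable continuum model of toluene the barrier is 9.0 kcal/mol for the 4-bromophenyl member and 7.6 kcal/mol for the dimethylcarbamoyl member: the two lie 1.4 kcal/mol apart, and the dimethylcarbamoyl member has the lower barrier.

The 4-bromophenyl member's barrier moves by +1.5 kcal/mol from the gas phase to the conductor-like model of toluene, the dimethylcarbamoyl member's by +2.0 kcal/mol; taken as the dimethylcarbamoyl member's barrier less the 4-bromophenyl member's, the gap is -1.9 kcal/mol in the gas phase and -1.4 kcal/mol in the conductor-like model of toluene, a move of 0.5 kcal/mol.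

With 436 pairs of 356 reactions of this class counted, by size, the median move is 1.2 kcal/mol for a barrier and 0.3 kcal/mol for a gap, and eight gaps of ten move by 0.6 kcal/mol or less; the order that is called in the gas phase, in 297 pairs, stands in the conductor-like model of toluene in 272, is turned round in none and is too close to call in 25; this pair is among those counted.

Where a further pair of the class comes in, the estimate of the gap in the conductor-like model of toluene is the gap in the gas phase, to within 0.6 kcal/mol in eight cases of ten; the barriers themselves move at least twice as far: 1.2 kcal/mol in the median against 0.3 kcal/mol; these numbers are on the change of medium alone, not on how true the continuum model is.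

For this pair the gap's move is 0.5 kcal/mol: within the 0.6 kcal/mol that covers eight cases of ten; the pair's order holds: the dimethylcarbamoyl member has the lower barrier in the gas phase and in the conductor-like model of toluene.

How often such an estimate holds was counted on some computed cases of the class; for further cases it may hold less often.

Oxidised sulfur needs a larger basis than def2-SVP. Outside that comparison, on the same geometries, the more reliable ωB97M-V/def2-TZVP gives gas-phase barriers of 18.8 kcal/mol for the 4-bromophenyl member and 17.8 kcal/mol for the dimethylcarbamoyl member.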